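`CC(C)/[CH:3]=[S+:5]/[O-:2].FC(F)(F)[C:4]#[CH:1]>>CC(C)[C@H:3]1[S:5][O:2][C:4](C(F)(F)F)=[CH:1]1`

`CC(C)/[CH:3]=[S+:5]/[O-:2].C[C:4]#[CH:1]>>CC(C)[C@H:3]1[S:5][O:2][C:4](C)=[CH:1]1`

As drawn, from left to right, either reaction is a 1,3-dipolar cycloaddition of a sulfine (a thiocarbonyl oxide) to an alkyne.

The trifluoromethyl member and the methyl member start from one and the same sulfine, in which C3 carries an isopropyl group and a hydrogen and is double-bonded to S5, and S5 bears O2; as drawn, S5 has a positive formal charge and O2 a negative one. The partner in each member is a terminal alkyne: C1 carries a hydrogen, and C1-C4 is a triple bond. Two bonds form in both reactions: C3-C1 joins the sulfine carbon to the terminal alkyne carbon, and O2-C4 joins the sulfine oxygen to the internal alkyne carbon. No bond breaks as drawn. C3-S5 drops to a single bond, and C1-C4 becomes a double bond. The one group that is changed stands on C4, an atom that gains a new bond: a trifluoromethyl group in the trifluoromethyl member, a methyl group in the methyl member. Each product is a five-membered ring of C3, S5, O2, C4 and C1, uncharged as drawn, with the double bond between C4 and C1, the varied group on C4 and the isopropyl group on C3.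

Both members' barriers are counted from the separated molecules; a gap is called only where it is larger than 1.0 kcal/mol; both kinds of energy are asked on one set of geometries, optimised at B3LYP-D3(BJ)/def2-SVP, with the harmonic frequencies from there; every barrier below is computed at B3LYP-D3(BJ)/def2-SVP in the gas phase; for the free energies every molecule counts as an ideal gas at 1 atm and 298.15 K; two freely moving molecules have become one body at the saddle point, which trades translation and rotation for vibration, and the free energy counts this trade where the electronic energy does not.

For the trifluoromethyl member the barrier in electronic energy is 9.2 kcal/mol, for the methyl member it is 10.7 kcal/mol; between the two lies a gap of 1.5 kcal/mol, the trifluoromethyl member being the lower.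

In free energy, the trifluoromethyl member has a barrier of 22.1 kcal/mol and the methyl member one of 23.2 kcal/mol: the trifluoromethyl member has the lower one, by 1.1 kcal/mol.

Between electronic energy and free energy the two barriers move by +12.9 kcal/mol (the trifluoromethyl member) and +12.5 kcal/mol (the methyl member); with its sign, as the methyl member's barrier less the trifluoromethyl member's, the gap reads +1.5 kcal/mol and then +1.1 kcal/mol: a move of 0.4 kcal/mol.

For the 562 pairs counted in this class, which 457 reactions make up, a single barrier moves by a median of 13.5 kcal/mol, the gap of a pair by a median of 0.4 kcal/mol, signs left aside; eight of ten gaps keep within 0.7 kcal/mol; among the 276 pairs with a called gap in electronic energy the order is the same in free energy for 221, the other way round for none and too close to call for 55; this pair is among those counted.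

With a further pair of the class in view, the gap in electronic energy stands for the gap in free energy, give or take 0.7 kcal/mol in eight cases of ten; against a gap's 0.4 kcal/mol, a barrier's own median move is 13.5 kcal/mol: twice as much or more; these numbers leave aside how near the harmonic treatment comes to the truth.

Here the gap moves by 0.4 kcal/mol and so lies within the 0.7 kcal/mol that eight of ten keep; the pair's order holds: the trifluoromethyl member has the lower barrier in electronic energy and in free energy.

How often such an estimate holds was counted on some computed cases of the class; for further cases it may hold less often.

A basis as small as def2-SVP describes oxidised sulfur poorly. Outside that comparison, on the same geometries, the more reliable ωB97M-V/def2-TZVP gives electronic barriers of 19.2 kcal/mol for the trifluoromethyl member and 20.9 kcal/mol for the methyl member.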